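Two bonds have to be made and two broken in `[CH3:7][OH:6].N#Cc1ccc([C:3](C2CC2)=[O:2])cc1>>[CH2:7]=[O:6].N#Cc1ccc([C@H:3](C2CC2)[OH:2])cc1`: H7-C3 and H6-O2 form, H7-C7 and O6-H6 break. Read the labels and you can trace each hydrogen. H7 is bonded to C7 on the left and to C3 on the right; H6 is bonded to O6 on the left and to O2 on the right. What becomes of the heavy atoms? C7-O6 rises to a double bond, and C3-O2 drops to a single bond. So the small alcohol turns into a carbonyl compound, while the ketone turns into an alcohol. Look at C3 as well: it carries a ring of three carbons and a benzene ring with a cyano group at the opposite corner, and on the right it also bears H7 and O2, four different substituents.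

The step drawn here, read from left to right, is an uncatalysed transfer of two hydrogens from an alcohol to a carbonyl group.

Where does the geometry come from? The saddle point and the minima on both sides were optimised at B3LYP-D3(BJ)/def2-SVP in gas phase. Every other level you meet here is a single point on those geometries, so the structures stay as they are and only the energies assigned to them differ. That leaves open questions for you. How high is the barrier of this one saddle point at each level? How far apart do the levels put it? And what of the reaction energy?

Fix the convention now: unless something else is named, an energy here is an electronic energy at B3LYP-D3(BJ)/def2-SVP in the gas phase, and a barrier is counted from the separated molecules.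

Take the shifts in turn, and begin with M06-2X/6-311+G(d,p). In electronic energy in the gas phase, the change from B3LYP-D3(BJ)/def2-SVP to M06-2X/6-311+G(d,p)//B3LYP-D3(BJ)/def2-SVP raises the barrier, counted from the separated molecules, by 7.8 kcal/mol. Now keep the name in front of the slash and swap the basis set. In electronic energy in the gas phase, the change from B3LYP-D3(BJ)/def2-SVP to M06-2X/def2-TZVP//B3LYP-D3(BJ)/def2-SVP raises the barrier, counted from the separated molecules, by 7.6 kcal/mol. What about a different name, PBE0-D3(BJ)/def2-TZVP? In electronic energy in the gas phase, the change from B3LYP-D3(BJ)/def2-SVP to PBE0-D3(BJ)/def2-TZVP//B3LYP-D3(BJ)/def2-SVP raises the barrier, counted from the separated molecules, by 2.1 kcal/mol. And ωB97M-V/def2-TZVP, the last stop on our way? In electronic energy in the gas phase, the change from B3LYP-D3(BJ)/def2-SVP to ωB97M-V/def2-TZVP//B3LYP-D3(BJ)/def2-SVP raises the barrier, counted from the separated molecules, by 8.7 kcal/mol.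

Shifts are differences, so you still want the barriers themselves, taken in the same order. Your reference is a barrier in electronic energy above the separated molecules at B3LYP-D3(BJ)/def2-SVP in the gas phase that comes to 25.0 kcal/mol. The first single point carries a barrier in electronic energy above the separated molecules at M06-2X/6-311+G(d,p)//B3LYP-D3(BJ)/def2-SVP in the gas phase that comes to 32.8 kcal/mol. The second one has a barrier in electronic energy above the separated molecules at M06-2X/def2-TZVP//B3LYP-D3(BJ)/def2-SVP in the gas phase that comes to 32.6 kcal/mol. The third single point gives you a barrier in electronic energy above the separated molecules at PBE0-D3(BJ)/def2-TZVP//B3LYP-D3(BJ)/def2-SVP in the gas phase that comes to 27.0 kcal/mol. The fourth brings a barrier in electronic energy above the separated molecules at ωB97M-V/def2-TZVP//B3LYP-D3(BJ)/def2-SVP in the gas phase that comes to 33.7 kcal/mol.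

Now leave the saddle point and compare the two sides of the drawing, the alcohol and ketone on the left, the carbonyl compound and new alcohol on the right. What does the calculation assign to that difference? You begin again from a reaction energy of 12.7 kcal/mol in electronic energy between the separate, relaxed molecules of the two sides at B3LYP-D3(BJ)/def2-SVP in the gas phase. Next comes a reaction energy of 11.6 kcal/mol in electronic energy between the separate, relaxed molecules of the two sides at M06-2X/6-311+G(d,p)//B3LYP-D3(BJ)/def2-SVP in the gas phase. After that you have a reaction energy of 11.8 kcal/mol in electronic energy between the separate, relaxed molecules of the two sides at M06-2X/def2-TZVP//B3LYP-D3(BJ)/def2-SVP in the gas phase. The third single point carries a reaction energy of 13.1 kcal/mol in electronic energy between the separate, relaxed molecules of the two sides at PBE0-D3(BJ)/def2-TZVP//B3LYP-D3(BJ)/def2-SVP in the gas phase. The series closes with a reaction energy of 11.1 kcal/mol in electronic energy between the separate, relaxed molecules of the two sides at ωB97M-V/def2-TZVP//B3LYP-D3(BJ)/def2-SVP in the gas phase.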